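`Fc1cccc(/[CH:9]=[CH:8]/[CH2:1][N:4]=[N+:2]=[N-:7])c1>>Fc1cccc([C@@H:9]([N:7]=[N+:2]=[N-:4])[CH:8]=[CH2:1])c1`

`CC(C)(C)/[CH:9]=[CH:8]/[CH2:1][N:4]=[N+:2]=[N-:7]>>CC(C)(C)[C@@H:9]([CH:8]=[CH2:1])[N:7]=[N+:2]=[N-:4]`

Each of the two reactions drawn here, read from left to right, is a [3,3]-sigmatropic shift of an allylic azide (Winstein rearrangement).

Both members share the same reacting atoms: C1, C8 and C9 of a three-carbon allylic chain, and N4, N2 and N7 of an azide group. In each reactant the methylene carbon C1 carries the azide group through N4, N2 is the central nitrogen and N7 is the terminal one. C1 is joined to C8 by a single bond, and C8 is joined to C9 by a double bond. In both reactions N7-C9 forms and N4-C1 breaks in the same step, while C1-C8 rises to a double bond and C8-C9 drops to a single bond. The changed group stands on C9, an atom that gains a bond. In the 3-fluorophenyl member it is a benzene ring bonded to C9, with fluorine meta to that link; in the tert-butyl member it is a carbon bearing three methyl groups. Each product has N7 bonded to C9, with N4 now the terminal nitrogen. C9 also bears one hydrogen, the changed group and a vinyl group made of C8 and the methylene end C1.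

At 1.0 kcal/mol or less a gap counts as too close to call; every barrier below is computed at B3LYP-D3(BJ)/def2-SVP in the gas phase; the zero of both barriers is the reactant at its lowest located minimum; both kinds of energy rest on the geometries computed at B3LYP-D3(BJ)/def2-SVP, and the harmonic frequencies are computed there too; 298.15 K and 1 atm, ideal gas, are the conditions of the free energies.

In electronic energy, the 3-fluorophenyl member has a barrier of 25.5 kcal/mol and the tert-butyl member one of 23.5 kcal/mol; the gap is 2.0 kcal/mol, and the lower barrier is the tert-butyl member's.

The barriers in free energy are 25.6 kcal/mol for the 3-fluorophenyl member and 24.1 kcal/mol for the tert-butyl member, a gap of 1.5 kcal/mol with the tert-butyl member as the lower.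

From electronic energy to free energy the 3-fluorophenyl member's barrier moves by +0.1 kcal/mol and the tert-butyl member's by +0.6 kcal/mol; with its sign, as the tert-butyl member's barrier less the 3-fluorophenyl member's, the gap reads -2.0 kcal/mol and then -1.5 kcal/mol: a move of 0.5 kcal/mol.

Across 106 counted pairs of 82 reactions in this class, by size, the median move is 0.1 kcal/mol for a barrier and 0.3 kcal/mol for a gap, and eight gaps of ten move by 0.6 kcal/mol or less; counted over the 92 pairs whose gap is called in electronic energy: the same order in free energy in 87, the other order in none, too close to call in 5; this pair is one of those counted.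

For a further pair of this class, the gap in electronic energy carries over to free energy as it is, within 0.6 kcal/mol in eight cases of ten; a barrier's own median move, 0.1 kcal/mol, does not exceed a gap's 0.3 kcal/mol; the 0.6 kcal/mol comes from the spread of the gaps' moves and says nothing of the error of the harmonic treatment.

This pair's own move of the gap, 0.5 kcal/mol, lies within the 0.6 kcal/mol that covers eight cases of ten; and the order stands: the lower barrier is the tert-butyl member's in electronic energy and in free energy.

How often such an estimate holds was counted on some computed cases of the class; for further cases it may hold less often.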